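Let us begin with what sits around the reacting atoms of `C[Si](C)(C)O[C@@H:6]1[CH:7]=[CH:4][CH2:8][S:5]1(=O)=O`. The drawn ring has five members. S5 carries two doubly bonded oxygens and is joined to both C6 and C8. C6 also bears the trimethylsilyloxy group and one hydrogen, while C8 is a methylene carbon. C7 and C4 lie between them, joined by the ring's double bond.

What must happen can be read off the two sides. C6-S5 and C8-S5 break, and the sulfur leaves as `O=S=O`. C6-C7 rises to a double bond, C4-C8 rises to a double bond, and C7-C4 drops to a single bond. That gives the diene `[CH2:8]=[CH:4]/[CH:7]=[CH:6]\O[Si](C)(C)C`, with the trimethylsilyloxy group still on C6.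

We have one set of structures for this step: the saddle point and the minima on both sides were optimised at B3LYP-D3(BJ)/def2-SVP in gas phase. Every other level we discuss is a single point on those structures. So we have some open questions on the board. How far does the barrier shift on going from the geometry's own level to each of the others? How high is the barrier at each level? And what does the reaction energy come to at each?

One convention comes ahead of the numbers: unless something else is named, an energy here is an electronic energy at B3LYP-D3(BJ)/def2-SVP in the gas phase, and a barrier is counted from the reactant at its lowest located minimum.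

We take the shifts level by level, starting with the pair that exchanges the basis set. For the first of these, in electronic energy in the gas phase, the change from B3LYP-D3(BJ)/def2-SVP to B3LYP/6-31G(d)//B3LYP-D3(BJ)/def2-SVP raises the barrier, counted from the reactant at its lowest located minimum, by 3.2 kcal/mol (this shift includes the effect of dropping the dispersion correction). Putting the dispersion term back on that basis set, in electronic energy in the gas phase, the change from B3LYP-D3(BJ)/def2-SVP to B3LYP-D3(BJ)/6-31G(d)//B3LYP-D3(BJ)/def2-SVP raises the barrier, counted from the reactant at its lowest located minimum, by 3.0 kcal/mol. Now we return to the original basis set and exchange only the functional: in electronic energy in the gas phase, the change from B3LYP-D3(BJ)/def2-SVP to PBE0-D3(BJ)/def2-SVP//B3LYP-D3(BJ)/def2-SVP raises the barrier, counted from the reactant at its lowest located minimum, by 5.7 kcal/mol. Exchanging the basis set as well, in electronic energy in the gas phase, the change from B3LYP-D3(BJ)/def2-SVP to PBE0-D3(BJ)/def2-TZVP//B3LYP-D3(BJ)/def2-SVP raises the barrier, counted from the reactant at its lowest located minimum, by 11.5 kcal/mol. For the final level on the board, in electronic energy in the gas phase, the change from B3LYP-D3(BJ)/def2-SVP to ωB97X-D/def2-TZVP//B3LYP-D3(BJ)/def2-SVP raises the barrier, counted from the reactant at its lowest located minimum, by 13.1 kcal/mol.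

Now the barriers themselves, with the geometry's own level at the head of the line. Keeping the structures of the saddle point and of the minima on both sides as B3LYP-D3(BJ)/def2-SVP gave them, the barrier in electronic energy above the reactant at its lowest located minimum in the gas phase is 14.4 kcal/mol at B3LYP-D3(BJ)/def2-SVP, 17.6 kcal/mol at B3LYP/6-31G(d), 17.4 kcal/mol at B3LYP-D3(BJ)/6-31G(d), 20.1 kcal/mol at PBE0-D3(BJ)/def2-SVP, 25.9 kcal/mol at PBE0-D3(BJ)/def2-TZVP and 27.5 kcal/mol at ωB97X-D/def2-TZVP.

The two ends of the step remain: the diene and the sulfur dioxide, set against the starting ring. The calculation comes to a 5.6 kcal/mol reaction energy in electronic energy between the separate, relaxed molecules of the two sides at B3LYP-D3(BJ)/def2-SVP in the gas phase. The next two entries on the board are a -1.1 kcal/mol reaction energy in electronic energy between the separate, relaxed molecules of the two sides at B3LYP/6-31G(d)//B3LYP-D3(BJ)/def2-SVP in the gas phase and an 8.9 kcal/mol reaction energy in electronic energy between the separate, relaxed molecules of the two sides at B3LYP-D3(BJ)/6-31G(d)//B3LYP-D3(BJ)/def2-SVP in the gas phase. Then we write down a 15.5 kcal/mol reaction energy in electronic energy between the separate, relaxed molecules of the two sides at PBE0-D3(BJ)/def2-SVP//B3LYP-D3(BJ)/def2-SVP in the gas phase and an 18.8 kcal/mol reaction energy in electronic energy between the separate, relaxed molecules of the two sides at PBE0-D3(BJ)/def2-TZVP//B3LYP-D3(BJ)/def2-SVP in the gas phase. The line closes with an 11.2 kcal/mol reaction energy in electronic energy between the separate, relaxed molecules of the two sides at ωB97X-D/def2-TZVP//B3LYP-D3(BJ)/def2-SVP in the gas phase.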